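`COc1ccccc1[C:5]1=[C:3](Cl)[C@@H:1]2CC[C@H:7]1[C:6]2=[O:8]`

C5 carries a methoxyphenyl ring, with the methoxy group on the ring carbon next to the point of attachment. Its neighbour C3 carries a chlorine atom, and a double bond joins C3 to C5 as drawn. C1 and C7 are bridgeheads, each with one hydrogen: C1 is bonded to C3, and C7 to C5. A chain of two methylene groups also links C1 to C7. The carbonyl carbon C6 is bonded to both bridgeheads and to O8. The carbocycle is a six-membered ring spanned by a one-atom carbonyl bridge.

What does the step do to this skeleton? The reaction as drawn is `COc1ccccc1[C:5]1=[C:3](Cl)[C@@H:1]2CC[C@H:7]1[C:6]2=[O:8]>>COc1ccccc1[C:5]1=[CH:7]CC[CH:1]=[C:3]1Cl.[C-:6]#[O+:8]`.

As drawn, from left to right, this step is a cheletropic loss of carbon monoxide from a cyclic ketone to a diene.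

Two bonds break, C1-C6 and C7-C6. C1-C3 and C5-C7 rise to double bonds, and C3-C5 drops to a single bond. C6-O8 rises to a triple bond in the departing carbon monoxide.

How would the step run, judged from the structures alone? The forecaster reasoned that both bridge bonds would break in one concerted event. It expected a single transition state and a single stage, with no intermediate.

How high should the barrier be? The forecaster reasoned that the triple bond of carbon monoxide and the conjugated diene would drive the loss. It expected the aryl group on C5 to extend that conjugation and to ease the barrier further. It guessed a figure for the barrier on this reasoning.

Which bridge bond should move first? The forecaster reasoned that C1-C6 would lengthen ahead of C7-C6. Stretching C1-C6 should open an allyl system over C1, C3 and C5 with the aryl group at a terminal position; stretching C7-C6 would put the aryl group at the central position, where it should help less.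

Where should the transition state lie? The forecaster expected a strongly exothermic step. It reasoned that the transition state would therefore be early, with the bridge bonds only partly stretched.

Now to the path itself, followed from the reactant end. Barriers are counted from the minimum at the reactant end of the path; unless something else is named they are given in electronic energy, in the gas phase, at B3LYP-D3(BJ)/def2-SVP. The bond orders are of Wiberg's kind, in the IAO basis.

How many stages does the path have? The blind forecast that the path would run in one stage holds: the path has a single stage.

How high is the climb? It comes out as a 36.1 kcal/mol barrier in electronic energy above the minimum at the reactant end of the path at B3LYP-D3(BJ)/def2-SVP in the gas phase. Beside it stands a 39.4 kcal/mol barrier in electronic energy above the minimum at the reactant end of the path at ωB97M-V/def2-TZVP//B3LYP-D3(BJ)/def2-SVP in the gas phase. The blind forecast of 22.0 kcal/mol for the barrier in electronic energy above the minimum at the reactant end of the path at B3LYP-D3(BJ)/def2-SVP in the gas phase lies 14.1 kcal/mol under the calculated value.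

Where on the path is the top? The transition state comes at 51% of the stretch of the path in which the bonds change. The two bonds to C6 are the ones to look at there: at 51% of the stretch of the path in which the bonds change the electronic energy at B3LYP-D3(BJ)/def2-SVP in the gas phase is 36.1 kcal/mol above the minimum at the reactant end of the path, with C1-C6 at 2.17 Å (bond order 0.36), C7-C6 at 2.07 Å (0.41). As for the place of the saddle point, the blind forecast that the transition state would be early does not hold: judged by how far the bond changes have come, the transition state is central.

Do the two bridge bonds change together or one after the other? C1-C6 reaches half of its change at 43% of the stretch of the path in which the bonds change; C7-C6 reaches half of its change at 47% of that stretch. The blind forecast that C1-C6 would change before C7-C6 along the path stays open: the calculation does not settle it.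

What do the same two bonds look like at the far edge of the stretch? The carbonyl carbon is the atom to watch next, with its two remaining contacts to the ring: at 99% of the stretch of the path in which the bonds change the electronic energy at B3LYP-D3(BJ)/def2-SVP in the gas phase is 21.6 kcal/mol above the minimum at the reactant end of the path, with C1-C6 at 2.68 Å (bond order 0.05), C7-C6 at 2.61 Å (0.06).

At 99% of that stretch the path is not yet at its end: the energy there lies 12.3 kcal/mol above the minimum at the product end of the path. The calculation gives a reaction energy of 9.3 kcal/mol in electronic energy between the minima at the two ends of the path at B3LYP-D3(BJ)/def2-SVP in the gas phase. At this level the step is uphill, so the blind forecast of a strongly exothermic step does not hold.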